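`COC(=O)[C@@H]1C[C@H:9]2[N:7]=[N:2][C@:8]1(C)[N:4]=[N:1]2>>COC(=O)[C@@H]1C[CH:9]=[N:7][N:2]=[C:8]1C.[N:1]#[N:4]`

`CCS[C@H]1C[C@@H:9]2[N:7]=[N:2][C@@:8]1(C)[N:4]=[N:1]2>>CCS[C@H]1C[CH:9]=[N:7][N:2]=[C:8]1C.[N:1]#[N:4]`

Read from left to right, both reactions drawn here are of one class: each is a retro-Diels-Alder loss of dinitrogen from the bridged adduct of an azine and an alkene or allene.

One change separates the two: the ring carbon that holds a methoxycarbonyl group in the methoxycarbonyl member holds an ethylthio group, attached through sulfur, in the ethylthio member. The rest of the drawing is common to both.

Each reactant is a bridged bicycle. Bridgeheads C8 and C9 are linked by three two-atom bridges: N4 and N1, N2 and N7, and a two-carbon bridge. Both nitrogen bridges are drawn with a nitrogen-nitrogen double bond. C8 also holds a methyl group, and C9 a hydrogen. The carbon bridge runs from C8 through the substituted carbon and a methylene to C9. Note for later: the changed group stands on that substituted carbon, which is bonded directly to C8. That puts the group next to a reacting atom, on an atom whose own bonds stay as drawn.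

In both members C8-N4 and N1-C9 break, and no new pair of atoms becomes bonded. N4-N1 becomes the triple bond of dinitrogen, which leaves. C8-N2 rises to a double bond, C9-N7 rises to a double bond, and N7-N2 drops to a single bond. The second product is a six-membered ring of C8, N2, N7, C9, the methylene and the substituted carbon, still holding the methyl group on C8 and the changed group in its place.

The numbers compared are electronic energies in the gas phase; the zero of both barriers is the reactant at its lowest located minimum; at 1.0 kcal/mol or less a gap counts as too close to call; both levels use one set of geometries, optimised at B3LYP-D3(BJ)/def2-SVP.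

The methoxycarbonyl member comes to a barrier of 9.3 kcal/mol at B3LYP-D3(BJ)/def2-SVP, the ethylthio member to one of 10.9 kcal/mol, a gap of 1.6 kcal/mol with the methoxycarbonyl member as the lower.

At B3LYP-D3(BJ)/def2-TZVP one finds a barrier of 8.2 kcal/mol for the methoxycarbonyl member and of 9.5 kcal/mol for the ethylthio member, a gap of 1.3 kcal/mol with the methoxycarbonyl member as the lower.

With the change of level the methoxycarbonyl member's barrier moves by -1.1 kcal/mol and the ethylthio member's by -1.4 kcal/mol; the gap, the ethylthio member's barrier less the methoxycarbonyl member's, goes from +1.6 kcal/mol to +1.3 kcal/mol: a move of 0.3 kcal/mol.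

Among 416 counted pairs that 385 reactions of the class form, the same change of level moves a barrier by 1.3 kcal/mol in the median and a pair's gap by 0.1 kcal/mol, sizes without sign; eight of ten gaps move by 0.3 kcal/mol or less; where the gap is called at B3LYP-D3(BJ)/def2-SVP, in 71 pairs, the order holds at B3LYP-D3(BJ)/def2-TZVP in 55, turns in none and is too close to call in 16; this pair is among those counted.

Turning to a further pair of the class, the gap at B3LYP-D3(BJ)/def2-SVP stands for the gap at B3LYP-D3(BJ)/def2-TZVP, give or take 0.3 kcal/mol in eight cases of ten; against a gap's 0.1 kcal/mol, a barrier's own median move is 1.3 kcal/mol: twice as much or more; what is counted is what the change of level does to a pair's gap, not the error of either level.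

With 0.3 kcal/mol, the move of this pair's gap lies within the allowance of 0.3 kcal/mol; the order of the two holds, with the methoxycarbonyl member the lower at B3LYP-D3(BJ)/def2-SVP as at B3LYP-D3(BJ)/def2-TZVP.

How often such an estimate holds was counted on some computed cases of the class; for further cases it may hold less often.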